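Start with the groups. In the sulfine `C/[CH:8]=[S+:1]/[O-:6]`, C8 carries one methyl group and one hydrogen, and it is double-bonded to S1. S1 in turn carries O6, with a formal plus charge on S1 and a formal minus charge on O6. As drawn, the methyl group on C8 is trans to O6 and the hydrogen on C8 is cis to it. The partner `C[C:7]#[C:3]Br` is an alkyne with no hydrogen on either end of its triple bond: C7 carries a methyl group and C3 carries a bromine.

So the reacting chain is C8, S1, O6 on one side and C7, C3 on the other, and the whole change is `C/[CH:8]=[S+:1]/[O-:6].C[C:7]#[C:3]Br>>C[C@@H:8]1[S:1][O:6][C:7](C)=[C:3]1Br`. At the transition state these atoms form a ring of five. Two bonds form. C8-C3 is a new bond, joining the sulfine carbon to the bromine-bearing alkyne carbon. O6-C7 is a new bond, joining the oxygen to the methyl-bearing alkyne carbon. C8-S1 drops to a single bond, and C3-C7 drops to a double bond. S1-O6 is drawn as a single bond on both sides.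

The product `C[C:7]1=[C:3](Br)[C@H:8](C)[S:1][O:6]1` is a neutral five-membered ring with one sulfur, one oxygen and three carbons. Going round it: S1, O6, C7, C3, C8, and back to S1. Now for where each group ends up. The methyl group on C7 stays there, next to ring oxygen O6. The bromine stays on C3, and C3 is now bonded to C8. C8 still has its methyl group and its hydrogen, and it is the drawn stereocentre of the ring. S1 has no group of its own and is bonded only to C8 and O6.

For this reaction's class there is a card, counted over 39 reactions that we computed ourselves; as drawn, each is a 1,3-dipolar cycloaddition of a sulfine (a thiocarbonyl oxide) to an alkyne, and each has a path that joins its two ends; all of them pair a thiocarbonyl S-oxide with an internal alkyne, and vary in the group trans to the oxygen on the thiocarbonyl S-oxide's hydrogen-bearing carbon and in the group on the triple bond across from the methyl group. The level is ωB97M-V/def2-TZVP//B3LYP-D3(BJ)/def2-SVP in the gas phase, the energies are electronic, and a barrier counts from the separated molecules. The card's barriers have a median of 21.2 kcal/mol; eight of ten lie between 17.9 kcal/mol and 24.1 kcal/mol. How far such an estimate carries, the members show: left out in turn and given the median of the others, they are missed by 2.0 kcal/mol on the mean; for 49% of them the estimate lies within two kcal/mol. The card's estimate for this reaction, made without it, comes to 21.3 kcal/mol. Its calculated barrier is 19.8 kcal/mol. That lies inside the span of the card's middle eight tenths. The estimate is 1.5 kcal/mol too high; this miss is about as large as the card's mean error, 2.0 kcal/mol. At the saddle point, C8-C3: between 2.16 Å and 2.31 Å in eight of ten of the card's reactions, 2.28 Å by the card's estimate, 2.29 Å in the calculation; O6-C7: between 2.09 Å and 2.28 Å in eight of ten of the card's reactions, 2.20 Å by the card's estimate, 2.19 Å in the calculation. The saddle point is early, judged by how far the bond changes have come.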